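`Br[C:4]([CH:3]=[CH2:2])=[CH2:1].C/[CH:5]=[CH:8]/C=O`

Notes to self, read the structures first. Bromine sits on C4, an inner carbon of the diene `[CH2:2]=[CH:3][C:4](=[CH2:1])Br`, with C1 and C2 as its two methylene ends. In the partner `C/[CH:5]=[CH:8]/C=O`, a formyl group sits on C8 and a methyl group on C5. The step as drawn: `Br[C:4]([CH:3]=[CH2:2])=[CH2:1].C/[CH:5]=[CH:8]/C=O>>C[C@H:5]1[CH2:2][CH:3]=[C:4](Br)[CH2:1][C@@H:8]1C=O`. C2-C5 and C1-C8 form as new bonds, C3-C4 rises to a double bond, and C2-C3, C4-C1 and C5-C8 each drop to a single bond. The step drawn here, read from left to right, is a Diels-Alder reaction. The saddle point is endo, with the formyl group s-cis to the C5-C8 double bond, and its reacting atoms form a ring of six.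

What should the climb look like from the drawing alone? The forecaster reasoned that the aldehyde group would pull density from the enal double bond. It thought the bromine on C4 would have a small net effect on the diene. The forecaster argued that the methyl group on C5 would blunt the electrophilicity of the enal and resist the approach of C2. That should put the barrier above that of an unsubstituted enal with a plain diene. For the overall energy, the forecaster reasoned that trading two pi bonds for two sigma bonds should be strongly downhill. It also expected some erosion from the methyl and aldehyde groups on adjacent ring carbons and from the lost conjugation of the enal.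

Time for energies. One convention for everything below: unless the sentence names something else, read every energy as electronic energy at ωB97M-V/def2-TZVP on geometries from B3LYP-D3(BJ)/def2-SVP in the gas phase and every barrier as measured from the separated molecules. The saddle point comes out with a barrier of 19.6 kcal/mol above the separated molecules, in electronic energy at ωB97M-V/def2-TZVP//B3LYP-D3(BJ)/def2-SVP in the gas phase. The blind forecast of 21.0 kcal/mol for the barrier in electronic energy above the separated molecules at ωB97M-V/def2-TZVP//B3LYP-D3(BJ)/def2-SVP in the gas phase lies 1.4 kcal/mol over the calculated value and counts as a hit.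

Next question: what do other levels give on the same geometries? Across the set, the barrier in electronic energy above the separated molecules in the gas phase, always with the saddle point and the minima on both sides as optimised at B3LYP-D3(BJ)/def2-SVP, comes to 12.8 kcal/mol at B3LYP-D3(BJ)/def2-SVP, 12.5 kcal/mol at B3LYP-D3(BJ)/6-31G(d), 18.7 kcal/mol at M06-2X/def2-TZVP, 14.5 kcal/mol at PBE0-D3(BJ)/def2-TZVP and 19.6 kcal/mol at ωB97M-V/def2-TZVP. Each shift below starts from the level of the geometries. First, going from B3LYP-D3(BJ)/def2-SVP to B3LYP-D3(BJ)/6-31G(d)//B3LYP-D3(BJ)/def2-SVP, in electronic energy in the gas phase, moves the barrier, counted from the separated molecules, by 0.3 kcal/mol: the two values count as about the same. Next, going from B3LYP-D3(BJ)/def2-SVP to PBE0-D3(BJ)/def2-TZVP//B3LYP-D3(BJ)/def2-SVP, in electronic energy in the gas phase, raises the barrier, counted from the separated molecules, by 1.7 kcal/mol. Finally, going from B3LYP-D3(BJ)/def2-SVP to M06-2X/def2-TZVP//B3LYP-D3(BJ)/def2-SVP, in electronic energy in the gas phase, raises the barrier, counted from the separated molecules, by 5.9 kcal/mol.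

Where does the step lead? The path ends with a reaction energy of -38.7 kcal/mol between the minima at the two ends of the path, in electronic energy at ωB97M-V/def2-TZVP//B3LYP-D3(BJ)/def2-SVP in the gas phase. The same ends carry a reaction energy of -36.2 kcal/mol between the minima at the two ends of the path, in electronic energy at B3LYP-D3(BJ)/def2-SVP in the gas phase. The free molecules give a reaction energy of -43.1 kcal/mol between the separate, relaxed molecules of the two sides, in electronic energy at ωB97M-V/def2-TZVP//B3LYP-D3(BJ)/def2-SVP in the gas phase. The blind forecast of -36.0 kcal/mol for the reaction energy in electronic energy between the separate, relaxed molecules of the two sides at ωB97M-V/def2-TZVP//B3LYP-D3(BJ)/def2-SVP in the gas phase lies 7.1 kcal/mol over the calculated value.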